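Let us begin with what is drawn on the board. In `CO[C:9](C)=[C:7]=O`, C9 carries a methoxy group and a methyl group, and it is double-bonded to C7. C7 in turn carries an outer oxygen. In `COC[CH:8]=[O:3]`, C8 is the aldehyde carbon, with a hydrogen and a methoxymethyl group on it, and O3 is the oxygen double-bonded to C8. Now look at the other side of the arrow. The product `COC[C@H:8]1[O:3][C:7](=O)[C@:9]1(C)OC` as drawn holds a four-membered ring. In that ring C7 is bonded to C9 and O3, and C8 is bonded to C9 and O3. Two bonds form, C9-C8 and C7-O3. C9-C7 drops to a single bond, and C8-O3 drops to a single bond. C7 keeps its outer oxygen, C9 keeps its methoxy and methyl groups, and C8 keeps its methoxymethyl group.

What would one predict from these drawings alone? The forecaster reasoned that C7 would be the most electrophilic site. The forecaster thought the lone pair on O3 would reach C7 easily. The forecaster thought the methoxy group on C9 would make the C9-C8 closure somewhat more willing. The forecaster concluded that C7-O3 would form first and that C9-C8 would close the ring afterwards. The forecaster reasoned that nothing around the molecules would stabilize a true zwitterion. One stage through one saddle point was expected on those terms. The forecaster judged that the transition state would be central. The forecaster expected the methoxy group on C9 to make C7 less electrophilic and to push the barrier up. The forecaster expected the aldehyde to give little activation.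

Before we go to the numbers, we fix our terms. For everything that comes next, unless something else is named, an energy here is an electronic energy at B3LYP-D3(BJ)/def2-SVP in the gas phase, and a barrier is counted from the complex of the two partners. Bond orders are Wiberg bond orders in the IAO basis and charges are IAO charges.

We mark the two new contacts on the board and walk along the path from the reactant end. Where on that path is the saddle point? In the calculation, the transition state comes at 24% of the stretch of the path in which the bonds change. Let us stop there and read off both contacts: at 24% of the stretch of the path in which the bonds change the electronic energy at B3LYP-D3(BJ)/def2-SVP in the gas phase is 16.2 kcal/mol above the complex of the two partners, with C9-C8 at 2.46 Å (bond order 0.21), C7-O3 at 1.90 Å (0.35). How high is this point? The top of the climb carries a barrier in electronic energy above the complex of the two partners at B3LYP-D3(BJ)/def2-SVP in the gas phase that comes to 16.2 kcal/mol. Right beside it we write a barrier in electronic energy above the complex of the two partners at ωB97M-V/def2-TZVP//B3LYP-D3(BJ)/def2-SVP in the gas phase that comes to 19.6 kcal/mol. On the height, the blind forecast of 25.0 kcal/mol for the barrier in electronic energy above the complex of the two partners at B3LYP-D3(BJ)/def2-SVP in the gas phase lies 8.8 kcal/mol over the calculated value. The blind forecast that the transition state would be central does not hold: judged by how far the bond changes have come, the transition state is early.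

Do the two new bonds change together or one after the other? The forecast that C7-O3 would change before C9-C8 along the path has the numbers leaning for it: they put C7-O3 ahead, though not by enough on every measure for a firm call. And what is the shape of the whole path? The forecast that the path would run in one stage holds: the path has a single stage.

Now we go on toward the product and look at the same two contacts once more: at 97% of the stretch of the path in which the bonds change the electronic energy at B3LYP-D3(BJ)/def2-SVP in the gas phase is 24.3 kcal/mol below the complex of the two partners, with C9-C8 at 1.61 Å (bond order 0.88), C7-O3 at 1.38 Å (0.99).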